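`[N-:1]=[N+:9]=[O:8].Clc1cccc(C[C:3]#[CH:7])c1`

Which bonds have to be made, and which broken, among C3, C7, O8 and N1 in `[N-:1]=[N+:9]=[O:8].Clc1cccc(C[C:3]#[CH:7])c1>>Clc1cccc(C[c:3]2[o:8][n:9][n:1][cH:7]2)c1`? The step drawn here, read from left to right, is a 1,3-dipolar cycloaddition of nitrous oxide to an alkyne.

Two bonds are new on the product side: O8-C3 and N1-C7. Each joins an atom of the nitrous oxide to an atom of the alkyne. No bond breaks in the drawing, and every pair of atoms bonded on the left stays bonded on the right.

What becomes of the bonds already there? O8-N9, double on the left, drops to a single bond. C3-C7 is drawn triple in the alkyne and stands in the ring of the product.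

What does each molecule bring to the new bonds? `[N-:1]=[N+:9]=[O:8]` is a chain of three atoms with N9 in the middle. As drawn, N1 carries the negative formal charge, N9 the positive one, and O8 none. N1 and O8, the two outer atoms, are the ones that take up the new bonds. `[CH:7]#[C:3]Cc1cccc(Cl)c1` has its triple bond at the end of a chain: C7 bears a hydrogen, and C3 bears a methylene group linking it to a benzene ring, with chlorine meta to that methylene.

What stands on the right? `Clc1cccc(C[c:3]2[cH:7][n:1][n:9][o:8]2)c1` is one molecule with a ring of five atoms, running C3, O8, N9, N1, C7. The formal charges of N1 and N9 are gone from it.

For both reaction energies the reactant side's energy is taken off the product side's: a difference between the separate, relaxed molecules of the two sides; throughout this class two molecules become one; energies, geometries and harmonic frequencies alike come from B3LYP-D3(BJ)/def2-SVP, gas phase. This step has an electronic reaction energy of -46.6 kcal/mol; with zero-point energy it stands at -42.9 kcal/mol: a correction of +3.7 kcal/mol. Zero-point energy is what vibrations hold even at absolute zero; where two molecules join, part of their translation and rotation turns into new vibrations, which add to the product side's zero-point energy. For the 22,029 computed steps of whatever class in which two molecules become one, the largest with 28 non-hydrogen atoms, the median correction is +4.5 kcal/mol, four in five from +3.4 kcal/mol to +5.6 kcal/mol; so a step of no known class is estimated by its electronic reaction energy plus 4.5 kcal/mol, with 1.1 kcal/mol as the margin. That margin comes from the classes counted, most of them cycloadditions, and holds less often outside them. Set apart as this class, 56 counted steps show a median correction of +3.5 kcal/mol, with +3.2 kcal/mol to +3.9 kcal/mol for four in five; the step told here stands inside that range. The reaction energy with zero-point energy of a further step of this class is estimated by its electronic reaction energy plus 3.5 kcal/mol, the margin being 0.4 kcal/mol, as far as that range reaches from the median; what the margin covers is the correction's spread, not the error of a reaction energy. For this step the coarser estimate is -42.1 kcal/mol, the computed value -42.9 kcal/mol: 0.8 kcal/mol away, inside the coarser rule's margin of 1.1 kcal/mol. The class's rule yields -46.6 kcal/mol plus 3.5 kcal/mol, that is -43.1 kcal/mol, and leaves 0.2 kcal/mol to the computed -42.9 kcal/mol: inside the class's margin of 0.4 kcal/mol; of the two the class's rule lands nearer.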